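`CC(C)(C)[C:5]([O:7][CH2:6][CH:8]=[CH2:1])=[CH2:9]`

Six atoms make up the ring in which the bonds change: C9, C5, O7, C6, C8 and C1, in that order, with C1 joining back onto C9. Note to self: this ring belongs to the transition state, and the drawn reactant is an open chain.

The reactant is `C=CCOC(=C)C(C)(C)C`, and with labels it reads `CC(C)(C)[C:5]([O:7][CH2:6][CH:8]=[CH2:1])=[CH2:9]`. Start in the middle. C5 is an alkene carbon with three partners: the terminal methylene C9 through a double bond, the oxygen O7 and a tert-butyl group. From O7 the chain runs to the methylene C6, then to C8, which carries one hydrogen, and C8 is double-bonded to the terminal methylene C1. The oxygen therefore has an enol ether part on one side, made of C9 and C5, and an allyl part on the other, made of C6, C8 and C1.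

Substituents are quick to list. The tert-butyl group on C5 is the one group on the six ring atoms, and every other position on them holds hydrogen.

Whole change, labelled: `CC(C)(C)[C:5]([O:7][CH2:6][CH:8]=[CH2:1])=[CH2:9]>>CC(C)(C)[C:5](=[O:7])[CH2:9][CH2:1][CH:8]=[CH2:6]`. In this one step, the new carbon-carbon bond C9-C1 forms and O7-C6 breaks. C5-O7 rises to a double bond, and so does C6-C8. C9-C5 drops to a single bond, and so does C8-C1.

The product is `C=CCCC(=O)C(C)(C)C`, labelled `CC(C)(C)[C:5](=[O:7])[CH2:9][CH2:1][CH:8]=[CH2:6]`, a ketone with a terminal alkene at the far end of its chain. C5 is now the carbonyl carbon, with O7 as its oxygen. The tert-butyl group stays on C5, directly beside the carbonyl, and C9 is the methylene on its other side. From C9 the chain continues through C1, now an inner methylene, to C8. It ends at C6, which has lost its oxygen and is now the terminal methylene of the alkene.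

As drawn, this reaction is a Claisen-type [3,3]-sigmatropic rearrangement of an allyl vinyl or allyl aryl ether, sulfide or amine; a card of that class is counted over 45 such reactions that we have computed ourselves, each with a path that joins its two ends; all of them are computed here along the path that passes through a boat-shaped saddle point, and start from an allyl vinyl ether with at most one group, at position 2. The level is ωB97M-V/def2-TZVP//B3LYP-D3(BJ)/def2-SVP in the gas phase, the energies are electronic, and a barrier counts from the minimum at the reactant end of the path. The card's median barrier is 33.2 kcal/mol, and eight of ten of its barriers lie between 26.7 kcal/mol and 35.8 kcal/mol. With each member left out in turn, the median of the others misses its barrier by 2.0 kcal/mol on the mean and comes within two kcal/mol for 62% of them. For this reaction the estimate, the median of the other members, is 33.1 kcal/mol. The calculation gives a barrier of 36.0 kcal/mol. This barrier lies over the upper end of the span in which eight of ten of the card's barriers lie. The estimate came out 2.9 kcal/mol too low, a miss larger than the card's mean error of 2.0 kcal/mol. At the saddle point, C9-C1: between 2.39 Å and 2.53 Å in eight of ten of the card's reactions, 2.40 Å by the card's estimate, 2.39 Å in the calculation; O7-C6: between 1.92 Å and 1.97 Å in eight of ten of the card's reactions, 1.94 Å by the card's estimate, 1.95 Å in the calculation. Judged by how far the bond changes have come, the transition state is central.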